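`COC(=O)C[C:8](=[O:7])[SiH:4](C)C`

Silicon, labelled Si4, bears a hydrogen and two methyl groups, and it is bonded directly to the carbonyl carbon C8. C8 carries the doubly bonded oxygen O7 on one side and, on the other, a methylene group that links it to a methyl ester. The step is drawn as `COC(=O)C[C:8](=[O:7])[SiH:4](C)C>>COC(=O)C[C:8][O:7][SiH:4](C)C`. As drawn, from left to right, this step is a 1,2-shift of silicon from carbon to oxygen in an acylsilane. Si4-O7 forms and Si4-C8 breaks, while C8-O7 drops to a single bond. In the drawing C8 ends with two bonds only, to O7 and to the methylene carbon; the ester group and the two methyl groups on Si4 are drawn alike on both sides.

From the structures alone, one would expect silicon to bridge C8 and O7 in a three-centred arrangement at the transition state. The forecaster reasoned that silicon would accept a fifth partner readily, so that O7 could start to bind while Si4-C8 stayed largely intact. Si4-O7 was therefore expected to change before Si4-C8. The forecaster judged the net step to be uphill, and it concluded that the transition state would be late. A single bridged transition state with no intermediate should give a path in one stage. The forecaster thought the ester-bearing methylene would add to the barrier, and it inferred from these arguments a definite figure for the electronic barrier.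

The calculation now takes over from the structures, and two conventions apply to all that comes next. What follows is electronic energy at B3LYP-D3(BJ)/def2-SVP in the gas phase wherever nothing else is named, with each barrier counted from the minimum at the reactant end of the path. Bond orders are Wiberg bond orders in the IAO basis.

Where does the transition state lie? The transition state comes at 42% of the stretch of the path in which the bonds change. The height of that saddle point is the next matter. The climb to it comes out as a barrier in electronic energy above the minimum at the reactant end of the path at ωB97M-V/def2-TZVP//B3LYP-D3(BJ)/def2-SVP in the gas phase that comes to 29.7 kcal/mol. The path's own profile carries a barrier in electronic energy above the minimum at the reactant end of the path at B3LYP-D3(BJ)/def2-SVP in the gas phase that comes to 36.4 kcal/mol. The blind forecast of 28.0 kcal/mol for the barrier in electronic energy above the minimum at the reactant end of the path at B3LYP-D3(BJ)/def2-SVP in the gas phase came out 8.4 kcal/mol too low. For the position of the saddle point, the blind forecast that the transition state would be late does not hold: the two forming and breaking bonds have made 53% of their change in bond order at the transition state, on average: by that measure (under 40% early, over 60% late) it is central; where it lies on the way, in per cent of the stretch, is another measure.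

Do Si4-O7 and Si4-C8 change in concert or one after the other? The blind forecast that Si4-O7 would change before Si4-C8 along the path stays open: the calculation does not settle it.

The eye goes to Si4-O7 and Si4-C8 at a point beyond the transition state: at 51% of the stretch of the path in which the bonds change the electronic energy at B3LYP-D3(BJ)/def2-SVP in the gas phase is 36.2 kcal/mol above the minimum at the reactant end of the path, with Si4-O7 at 1.84 Å (bond order 0.47), Si4-C8 at 2.11 Å (0.37). Again the same two bonds, Si4-C8 and Si4-O7, are the ones to look at: at 100% of that stretch the energy is 31.6 kcal/mol, with Si4-O7 at 1.77 Å (bond order 0.62), Si4-C8 at 2.46 Å (0.09). The calculation finds a 29.9 kcal/mol reaction energy in electronic energy between the minima at the two ends of the path at B3LYP-D3(BJ)/def2-SVP in the gas phase. The blind forecast that the path would run in one stage holds: the path runs in one stage.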